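`CO[C:7]1=[CH:4]C[CH:2]=[CH:5]1.O=C[CH:1]=[CH2:8]`

Notes to self on this cycloaddition. Bonds to make: C4-C8 forms and C2-C1 forms. No bond breaks outright. In the drawn structures C4-C7 drops to a single bond, C5-C2 drops to a single bond, C8-C1 drops to a single bond, and C7-C5 rises to a double bond.

The players are `CO[C:7]1=[CH:4]C[CH:2]=[CH:5]1`, a five-membered ring that carries a methoxy group on C7, and `O=C[CH:1]=[CH2:8]`, where C1 carries the aldehyde group and C8 is the methylene end. The ends of the diene unit are C4 and C2. C8 goes to C4, the carbon next to the methoxy-bearing C7, and C1 goes to C2. The product is the bicycle `CO[C:7]1=[CH:5][C@H:2]2C[C@@H:4]1[CH2:8][C@H:1]2C=O`, with the aldehyde group still on C1.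

At the saddle point the reacting atoms C4, C7, C5, C2, C1 and C8 form a ring of six atoms; its shape is endo, with the aldehyde carbonyl group s-cis to the reacting C8-C1 double bond. All geometries, the saddle point and the minima on both sides, were optimised at B3LYP-D3(BJ)/def2-SVP in the gas phase. The other levels are single points on those structures.

Questions I want answered for later. How high is the barrier at the geometry's own level? What do the other levels give for the same step, and how large is each shift?

Convention before any energy: barriers are counted from the separated molecules; unless something else is named they are given in electronic energy, in the gas phase, at B3LYP-D3(BJ)/def2-SVP.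

Starting with the geometry's own level, the optimised structures yield a barrier of 0.7 kcal/mol in electronic energy above the separated molecules at B3LYP-D3(BJ)/def2-SVP in the gas phase. The same structures come with a reaction energy of -28.6 kcal/mol in electronic energy between the separate, relaxed molecules of the two sides at B3LYP-D3(BJ)/def2-SVP in the gas phase.

Next level by name. The single points lead to a barrier of 3.2 kcal/mol in electronic energy above the separated molecules at PBE0-D3(BJ)/def2-TZVP//B3LYP-D3(BJ)/def2-SVP in the gas phase. As for the shift, set against B3LYP-D3(BJ)/def2-SVP, PBE0-D3(BJ)/def2-TZVP//B3LYP-D3(BJ)/def2-SVP raises the barrier, counted from the separated molecules, by 2.5 kcal/mol, both in electronic energy in the gas phase. For the two sides of the step I note a reaction energy of -32.7 kcal/mol in electronic energy between the separate, relaxed molecules of the two sides at PBE0-D3(BJ)/def2-TZVP//B3LYP-D3(BJ)/def2-SVP in the gas phase.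

Third level. Here the calculation finds a barrier of 8.4 kcal/mol in electronic energy above the separated molecules at ωB97M-V/def2-TZVP//B3LYP-D3(BJ)/def2-SVP in the gas phase. Alongside it stands a reaction energy of -30.4 kcal/mol in electronic energy between the separate, relaxed molecules of the two sides at ωB97M-V/def2-TZVP//B3LYP-D3(BJ)/def2-SVP in the gas phase. As for the shift here, set against B3LYP-D3(BJ)/def2-SVP, ωB97M-V/def2-TZVP//B3LYP-D3(BJ)/def2-SVP raises the barrier, counted from the separated molecules, by 7.7 kcal/mol, both in electronic energy in the gas phase.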